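What has to change, bond by bond, in `[CH:8]#[N+:1][NH-:9].C[C:3](C#N)=[CH2:7]>>C[C@@:3]1(C#N)[NH:9][N:1]=[CH:8][CH2:7]1`, and what should I allow for when I read its barrier?

Two bonds have to be made, C8-C7 and N9-C3, and no bond is broken outright: C8-N1 is drawn triple on the left and double on the right, and C7-C3 drops to a single bond.

The step drawn here, read from left to right, is a 1,3-dipolar cycloaddition of a nitrile imine to an alkene.

Start with the three-atom molecule, `[CH:8]#[N+:1][NH-:9]`. Its chain runs C8, N1, N9. C8 carries one hydrogen and is joined to N1 by the triple bond. N1 carries no hydrogen and bears the formal positive charge. N9 is singly bonded to N1, carries one hydrogen and bears the formal negative charge. The two ends of this chain, C8 and N9, are the atoms that take up the new bonds.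

Now look at its partner, `C[C:3](C#N)=[CH2:7]`. This is an alkene whose two ends differ. C7 is a methylene end with two hydrogens. C3 carries a methyl group and a cyano group, and both groups stand unchanged on the right of the arrow.

Each end of the chain meets one end of the alkene. The labels give the pairing: C8 meets the methylene end C7, and N9 meets the substituted end C3.

What is new in the product, `C[C@@:3]1(C#N)[NH:9][N:1]=[CH:8][CH2:7]1`, is a five-membered ring of C3, N9, N1, C8 and C7. Neither formal charge remains. N9 keeps its hydrogen and is joined to C3, which bears four different groups, and C8 keeps its hydrogen and is joined to the ring methylene C7.

Electronic energies in the gas phase, barriers from the complex of the two partners; both levels on geometries from B3LYP-D3(BJ)/def2-SVP. Counted from the separated molecules this step's barrier at M06-2X/def2-TZVP is 5.7 kcal/mol: the two first bind to a complex 5.3 kcal/mol below them, and it is from that complex that the climb to the saddle point starts; so the barriers here count from it. -0.8 kcal/mol: by so much this step's barrier moves from M06-2X/def2-TZVP, 11.0 kcal/mol, to ωB97M-V/def2-TZVP, 10.2 kcal/mol. Of its class 285 steps are computed alike: for them that move has a median of -1.0 kcal/mol, and eight of ten lie between -1.4 kcal/mol and -0.5 kcal/mol: this step lies inside that span. The barrier at M06-2X/def2-TZVP with the class's median added came within 0.5 kcal/mol of the barrier at ωB97M-V/def2-TZVP in eight of ten or more of these steps: allow for as much on a next step of the class. This step's own sum, 10.0 kcal/mol, misses its barrier at ωB97M-V/def2-TZVP by 0.2 kcal/mol: within the allowance; without the median added the miss is 0.8 kcal/mol; this step is itself among the 285 steps counted.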